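`CC[C@@:8]1(c2ccccc2OC)[CH2:7][C:1](=O)[O:6]1>>CC[C:8](c1ccccc1OC)=[O:6].O=[C:1]=[CH2:7]`

`CC[C@@:8]1(C2CCC2)[CH2:7][C:1](=O)[O:6]1>>CC[C:8](C1CCC1)=[O:6].O=[C:1]=[CH2:7]`

Each of the two reactions drawn here, read from left to right, is a [2+2] cycloreversion of a beta-lactone to a ketene and a carbonyl compound.

What stays the same in the 2-methoxyphenyl member and the cyclobutyl member is the core: a four-membered lactone ring with an ethyl group on its quaternary carbon. Walk round the ring: C1 is the carbonyl carbon, bonded to the ring oxygen O6 and to the methylene carbon C7, and C8 links O6 back to C7. The same two ring bonds break in each member, C7-C8 and O6-C1, and the ring opens into two separate molecules. C7-C1 rises to a double bond, and C8-O6 rises to a double bond. The carbonyl oxygen stays on C1.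

One group is changed, and it sits directly on C8, an atom that loses a bond in the reaction. The 2-methoxyphenyl member carries a benzene ring there, joined to C8 through one ring carbon, with a methoxy group on the neighbouring ring carbon. The cyclobutyl member carries a saturated cyclobutane ring there, joined to C8 through one of its carbons. The ethyl group and the changed group both stay on C8 throughout.

C1 and C7 leave as ketene, `C=C=O`, in both members. C8 and O6 end up in the ketone: `CCC(=O)c1ccccc1OC` from the 2-methoxyphenyl member and `CCC(=O)C1CCC1` from the cyclobutyl member.

The barriers are given in electronic energy, in the gas phase; no structure is optimised anew for either level: the geometries are those of B3LYP-D3(BJ)/def2-SVP; gaps of 1.0 kcal/mol or less are left uncalled; either member's barrier starts from the reactant at its lowest located minimum.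

At B3LYP/def2-SVP, the 2-methoxyphenyl member has a barrier of 48.7 kcal/mol and the cyclobutyl member one of 50.6 kcal/mol, a gap of 1.9 kcal/mol with the 2-methoxyphenyl member as the lower.

For the 2-methoxyphenyl member the barrier at B3LYP-D3(BJ)/def2-SVP is 48.5 kcal/mol, for the cyclobutyl member it is 50.4 kcal/mol; between the two lies a gap of 1.9 kcal/mol, the 2-methoxyphenyl member being the lower.

With the change of level the 2-methoxyphenyl member's barrier moves by -0.2 kcal/mol and the cyclobutyl member's by -0.2 kcal/mol: taken as the cyclobutyl member's barrier less the 2-methoxyphenyl member's, the gap is +1.9 kcal/mol before the change and after, the same to the tenth.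

Among 88 counted pairs that 98 reactions of the class form, the median size of a barrier's move is 0.6 kcal/mol, that of a gap's move 0.1 kcal/mol; 0.4 kcal/mol or less is the move of eight gaps in ten; where the gap is called at B3LYP/def2-SVP, in 66 pairs, the order holds at B3LYP-D3(BJ)/def2-SVP in 65, turns in none and is too close to call in 1; this pair is among those counted.

If a further pair of this class is in question, carry the gap over from B3LYP/def2-SVP to B3LYP-D3(BJ)/def2-SVP unchanged and allow 0.4 kcal/mol, which covers eight cases of ten; the barriers themselves move at least twice as far: 0.6 kcal/mol in the median against 0.1 kcal/mol; these numbers leave aside how near either level comes to the truth.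

For this pair the gap's move is 0.0 kcal/mol: within the 0.4 kcal/mol that covers eight cases of ten; the pair's order holds: the 2-methoxyphenyl member has the lower barrier at B3LYP/def2-SVP and at B3LYP-D3(BJ)/def2-SVP.

How often such an estimate holds was counted on some computed cases of the class; for further cases it may hold less often.

On the same geometries the more reliable ωB97M-V/def2-TZVP gives barriers of 56.2 kcal/mol for the 2-methoxyphenyl member and 55.1 kcal/mol for the cyclobutyl member. By those values the cyclobutyl member has the lower barrier, the reverse of the order found above.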